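`c1ccc(C[N:2]=[N+:4]=[N-:9])cc1.FC(F)(F)[C:3]#[CH:5]>>FC(F)(F)[c:3]1[n:9][n:4][n:2](Cc2ccccc2)[cH:5]1`

`O=S(=O)(c1ccccc1)[N:2]=[N+:4]=[N-:9].FC(F)(F)[C:3]#[CH:5]>>O=S(=O)(c1ccccc1)[n:2]1[n:4][n:9][c:3](C(F)(F)F)[cH:5]1`

The two reactions drawn here belong to one class: read from left to right, each is a 1,3-dipolar cycloaddition of an azide to an alkyne.

The single change between the two structures is the group on N2 of the azide: a benzyl group in the benzyl member, a phenylsulfonyl group in the phenylsulfonyl member. That group sits directly on an atom that gains a bond. In the benzyl member a methylene carbon joins N2 to a phenyl ring. In the phenylsulfonyl member a sulfur joins N2 to a phenyl ring, and that sulfur also carries two oxygens.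

The rest of the drawing is common to both. The azide is a chain of three nitrogens, N2, N4 and N9, with N4 in the middle carrying the formal positive charge and N9 at the open end carrying the formal negative charge. The other molecule is a terminal alkyne: C5 carries a hydrogen, C3 carries a trifluoromethyl group, and C5-C3 is drawn as a triple bond.

Two bonds form in each reaction, and none breaks. N2-C5 forms between the substituted end of the azide and the alkyne carbon with the hydrogen. N9-C3 forms between the open end of the azide and the alkyne carbon with the trifluoromethyl group. C5-C3 and N4-N9 stay in place as ring bonds of the product.

Each product has a five-membered ring of three nitrogens and two carbons. The ring runs N2, N4, N9, C3, C5. The benzyl member's product keeps its benzyl group on N2, and the phenylsulfonyl member's product keeps its phenylsulfonyl group on N2. In both, the trifluoromethyl group stays on C3 and the hydrogen on C5.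

At 1.0 kcal/mol or less a gap counts as too close to call; the barriers are told in electronic energy, in the gas phase; the energies at both levels rest on the geometries optimised at B3LYP-D3(BJ)/def2-SVP; the zero of both barriers is the separated molecules.

At B3LYP/def2-SVP the barrier is 16.6 kcal/mol for the benzyl member and 19.5 kcal/mol for the phenylsulfonyl member; the gap is 2.9 kcal/mol, and the lower barrier is the benzyl member's.

At B3LYP-D3(BJ)/def2-SVP the calculation gives 10.6 kcal/mol for the benzyl member and 12.1 kcal/mol for the phenylsulfonyl member; the benzyl member's is the lower by 1.5 kcal/mol.

From B3LYP/def2-SVP to B3LYP-D3(BJ)/def2-SVP the benzyl member's barrier moves by -6.0 kcal/mol and the phenylsulfonyl member's by -7.4 kcal/mol; with its sign, as the phenylsulfonyl member's barrier less the benzyl member's, the gap reads +2.9 kcal/mol and then +1.5 kcal/mol: a move of 1.4 kcal/mol.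

Among 420 counted pairs that 327 reactions of the class form, a single barrier moves by a median of 6.4 kcal/mol, the gap of a pair by a median of 0.6 kcal/mol, signs left aside; eight of ten gaps keep within 1.4 kcal/mol; among the 213 pairs with a called gap at B3LYP/def2-SVP the order is the same at B3LYP-D3(BJ)/def2-SVP for 163, the other way round for 7 and too close to call for 43; the count holds this pair too.

When a further pair of the class is taken up, take the gap at B3LYP/def2-SVP as the estimate of the gap at B3LYP-D3(BJ)/def2-SVP, usually to within 1.4 kcal/mol; a single barrier is another matter: its median move, 6.4 kcal/mol, is at least twice the gap's, 0.6 kcal/mol; what is counted is how the change of level carries through a pair, not the error of either level.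

This pair's own move of the gap, 1.4 kcal/mol, lies within the 1.4 kcal/mol of eight in ten; the benzyl member has the lower barrier at B3LYP/def2-SVP and at B3LYP-D3(BJ)/def2-SVP alike: the order holds.

How often such an estimate holds was counted on some computed cases of the class; for further cases it may hold less often.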